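Student: How far does the barrier of a step like this one depend on the kind of calculation, and what should I allow for on the next step of its class?

Tutor: Let us begin with what the drawing holds, `C#[C:7]/[N+:3]([O-:1])=[CH:2]\C>>C#[C:7][O:1]/[N:3]=[CH:2]/C`: an ethynyl group sits on N3 through C7, O1 sits on the same nitrogen, and C2 next to it bears a methyl group and one hydrogen. A class here gathers steps in which the same bonds change; in this step a carbon-oxygen bond forms and a carbon-nitrogen bond breaks; its fellow members are steps that start from one molecule, from a public data set, recomputed here. Of a structure only the changing bonds, and which of them have an atom in common, decide on membership; 10 non-hydrogen atoms is the largest member's size.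

The reactant is a nitrone, with N3 formally positive and O1 formally negative. C7 is the inner carbon of the ethynyl group, and its triple bond runs to the terminal carbon, which bears a hydrogen. O1-C7 forms and N3-C7 breaks, which carries the ethynyl group from N3 to O1. At the saddle point O1, N3 and C7 make a three-membered ring, with C2 outside it. The product is an oxime ether, new in its oxygen-bound ethynyl group: O1 now bears C7 and N3, N3 bears O1 and C2, and neither atom carries a formal charge.

The geometries come from B3LYP-D3(BJ)/def2-SVP; the barriers, electronic energies in the gas phase, count from the minimum at the reactant end of the path. 48.4 kcal/mol at B3LYP/def2-SVP, 49.3 kcal/mol at B3LYP-D3(BJ)/def2-SVP: this step's barrier moves by +0.9 kcal/mol between the two. Of its class 145 steps are computed alike: for them that move has a median of +0.8 kcal/mol, and eight of ten lie between +0.2 kcal/mol and +1.2 kcal/mol: this step lies inside that span. What carries over to a next step computed alike is the barrier at B3LYP/def2-SVP plus the class's median, with an allowance of 0.6 kcal/mol, as an estimate of the barrier at B3LYP-D3(BJ)/def2-SVP: eight of ten or more of the counted steps lay inside. With nothing added this step's barriers at B3LYP/def2-SVP and at B3LYP-D3(BJ)/def2-SVP lie 0.9 kcal/mol apart; once the median is added the distance is 0.1 kcal/mol (the sum: 49.2 kcal/mol): within the allowance. This step belongs to the 145 steps counted.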